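`CO[C:9](C)=[C:5]=O.C1COC([CH:8]=[O:2])O1>>CO[C@:9]1(C)[C:5](=O)[O:2][C@H:8]1C1OCCO1`

`CO[C:9](C)=[C:5]=O.Fc1cc(F)cc([CH:8]=[O:2])c1>>CO[C@:9]1(C)[C:5](=O)[O:2][C@H:8]1c1cc(F)cc(F)c1`

The pair shown is made of two reactions of a single class: from left to right as drawn, a [2+2] cycloaddition of a ketene with a carbonyl compound to a beta-lactone each time.

The 1,3-dioxolan-2-yl member and the 3,5-difluorophenyl member have the same ketene on the left-hand side: C9 carries a methoxy group and a methyl group and is doubly bonded to C5, and C5 is doubly bonded to a terminal oxygen. Beside the ketene stands an aldehyde, whose carbon C8 carries one hydrogen and is doubly bonded to O2. The right-hand side of each member is a single molecule, a beta-lactone with a four-membered ring. That ring runs through C9, C5, O2 and C8. Two bonds are new on the right-hand side, for both members: C9-C8 forms, and C5-O2 forms. No connection between labelled atoms is gone, but C9-C5 drops to a single bond, and C8-O2 drops to a single bond. The one group that is changed is the substituent on C8. The 1,3-dioxolan-2-yl group is a saturated ring of five atoms, two oxygens and three carbons, attached through the carbon between the two oxygens. The 3,5-difluorophenyl group is a benzene ring with two fluorine atoms, each separated from the attachment carbon by one ring carbon. On both sides of each reaction this group is bonded directly to C8, an atom whose bonds change; on the right-hand side C8 is the ring atom between O2 and C9.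

The same structures, optimised at B3LYP-D3(BJ)/def2-SVP, are used for both kinds of energy, and the harmonic frequencies come from that level; two reaction energies within 1.0 kcal/mol of each other are too close to call; otherwise the more negative one is named as the lower; both reaction energies are defined alike: the difference between the separate, relaxed molecules of the two sides, with the left-hand side subtracted; the level B3LYP-D3(BJ)/def2-SVP and the gas phase are common to the four reaction energies; in the free energies the temperature is 298.15 K and each molecule is an ideal gas at 1 atm; where two molecules become one, the free motion of two is traded for vibration in one, and the entropy so lost puts the reaction energy in free energy above the electronic one.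

In electronic energy the 1,3-dioxolan-2-yl member shows a reaction energy of -47.7 kcal/mol, the 3,5-difluorophenyl member one of -39.8 kcal/mol, so that the 1,3-dioxolan-2-yl member lies 7.9 kcal/mol lower.

In free energy, -28.8 kcal/mol is computed as the reaction energy of the 1,3-dioxolan-2-yl member, -21.8 kcal/mol as that of the 3,5-difluorophenyl member; the difference comes to 7.0 kcal/mol, and the lower value belongs to the 1,3-dioxolan-2-yl member.

The difference, the 3,5-difluorophenyl member's reaction energy less the 1,3-dioxolan-2-yl member's, is what a formal exchange would cost or give: the 3,5-difluorophenyl member's reaction forwards together with the 1,3-dioxolan-2-yl member's backwards.

The shifts from electronic energy to free energy are +18.9 kcal/mol (the 1,3-dioxolan-2-yl member) and +18.0 kcal/mol (the 3,5-difluorophenyl member); the difference between the two changes by 0.9 kcal/mol, from +7.9 kcal/mol to +7.0 kcal/mol.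

In this class, where 461 pairs of 357 reactions are counted, this change of the kind of energy shifts a reaction energy by 18.1 kcal/mol and the difference within a pair by 0.3 kcal/mol, median sizes; in eight pairs out of ten the difference changes by at most 0.7 kcal/mol; a lower member is named in electronic energy in 393 pairs; in free energy that member stays lower in 378, gives way in none, and the call is too close in 15; this pair is part of that count.

On a further pair from this class, carry the difference in electronic energy over unchanged; eight times out of ten the difference in free energy lies within 0.7 kcal/mol of that; the lower member stays the lower in 378 of 393 pairs that can be ranked; single reaction energies are shifted at least twice as much, 18.1 kcal/mol against 0.3 kcal/mol in the median; the 0.7 kcal/mol reflects how the differences scatter, not how accurate the harmonic treatment is.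

Held against that rule, this pair's difference changes by 0.9 kcal/mol, outside the rule's 0.7 kcal/mol; and the 1,3-dioxolan-2-yl member keeps the lower reaction energy from electronic energy to free energy.

How often such an estimate holds was counted on some computed cases of the class; for further cases it may hold less often.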